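Question: for the step below, what barrier does the calculation give, where does that barrier stand among the steps of its class, and what is to be allowed for on a next step of that class?

As drawn in `C[C@@H:5]([CH:3]=O)/[C:9](N)=[CH:2]/N>>C[C@@H:5]1[C@@H:2](N)[C@:9]1(N)[CH:3]=O`, C5 carries a formyl group, whose carbon is C3, together with a methyl group and one hydrogen, and it is bonded to C9, one end of the double bond between C9 and C2. Each end of that double bond carries an amino group: C9 has its amino group and its bond to C5, and C2 has its amino group and one hydrogen. By its class are meant the steps of two public data sets, computed anew, that share its pattern of bonds formed, broken and changed in order between the same elements.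

The reactant `C[C@@H:5]([CH:3]=O)/[C:9](N)=[CH:2]/N` is an uncharged open-chain aldehyde with no ring, and C5 is its one stereocentre as drawn. Two bonds form and one breaks in this step. C5-C3 breaks, so the formyl group leaves C5, and C9-C3 forms, so the same group, with its oxygen and its hydrogen on C3, is attached to C9, the neighbouring carbon. C5-C2 forms, which joins the carbon that has lost the formyl group to the far end of the double bond, and C9-C2 drops to a single bond. C5 and C9 are bonded on both sides of the step. At the saddle point the reacting atoms form a ring of four atoms.

The product `C[C@@H:5]1[C@@H:2](N)[C@:9]1(N)[CH:3]=O` is a cyclopropane, and its new three-membered ring is made of C5, C2 and C9, all three of them stereocentres as drawn. C9 now bears both the amino group and the formyl group.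

Both barriers are electronic energies in the gas phase, counted from the minimum at the reactant end of the path, on geometries from B3LYP-D3(BJ)/def2-SVP. Between B3LYP/def2-SVP and B3LYP-D3(BJ)/def2-SVP this step's barrier moves by +0.3 kcal/mol: from 61.6 kcal/mol to 61.9 kcal/mol. Of its class 256 steps are computed alike: for them that move has a median of -0.5 kcal/mol, and eight of ten lie between -1.8 kcal/mol and +0.2 kcal/mol: this step lies over the upper end of that span. Between B3LYP/def2-SVP and B3LYP-D3(BJ)/def2-SVP the class's median move is small, -0.5 kcal/mol: on a next step of this class computed alike it is the allowance that counts: 1.3 kcal/mol around the barrier at B3LYP/def2-SVP with the median added, as in eight of ten or more of these steps. On this step itself 61.6 kcal/mol with the median added gives 61.1 kcal/mol, 0.8 kcal/mol from the 61.9 kcal/mol at B3LYP-D3(BJ)/def2-SVP: within that allowance; the allowance is the longer of the span's two sides, so a step beyond the span's nearer end can still lie within the allowance; taken as it is, the barrier at B3LYP/def2-SVP misses that at B3LYP-D3(BJ)/def2-SVP by 0.3 kcal/mol; this step is one of the 256 steps counted.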